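The bonds at stake in `[C-:8]#[O+:3].C[O:7][C:9](=O)ON>>C[O:7][C:8](=[O:3])[C:9](=O)ON` are C9-C8 and C8-O7, which form, and C9-O7, which breaks. In the drawn ester, C9 carries O7 of the methoxy group, a carbonyl oxygen and the oxygen that bears the nitrogen. In the product, C8 stands between O7 and C9, so the carbon of carbon monoxide ends up inserted into the C9-O7 bond. C9 keeps its carbonyl oxygen and its oxygen-nitrogen arm in both drawings. C8-O3 is drawn as a triple bond in the reactant and as a double bond in the product.

At the saddle point, three of the four labelled atoms form a ring, and a bond that changes lies outside it. That saddle point and the minima on both sides were optimised at B3LYP-D3(BJ)/def2-SVP, and three further levels enter as single points on those geometries. The level is B3LYP-D3(BJ)/def2-SVP in the gas phase and the energies are given in electronic energy, unless something else is named; a barrier is counted from the separated molecules. How far does the barrier of this one step differ from level to level, and what part of it belongs to the dispersion term?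

The dispersion term comes first. At B3LYP-D3(BJ)/def2-SVP, in electronic energy, the D3(BJ) dispersion term lowers the barrier, counted from the separated molecules, by 3.3 kcal/mol. The next level differs from the geometry's own in its functional and in its basis set. Going from B3LYP-D3(BJ)/def2-SVP to M06-2X/def2-TZVP//B3LYP-D3(BJ)/def2-SVP, in electronic energy in the gas phase, raises the barrier, counted from the separated molecules, by 12.0 kcal/mol. The remaining level keeps that basis set and brings in another functional. Going from B3LYP-D3(BJ)/def2-SVP to ωB97M-V/def2-TZVP//B3LYP-D3(BJ)/def2-SVP, in electronic energy in the gas phase, raises the barrier, counted from the separated molecules, by 9.3 kcal/mol.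

What, then, are the barriers themselves for this saddle point, taken in the same order of levels? On the geometries optimised at B3LYP-D3(BJ)/def2-SVP, the saddle point's and those of the minima on both sides, the barrier in electronic energy above the separated molecules in the gas phase comes to 45.2 kcal/mol at B3LYP-D3(BJ)/def2-SVP, 48.6 kcal/mol at B3LYP/def2-SVP, 57.2 kcal/mol at M06-2X/def2-TZVP and 54.5 kcal/mol at ωB97M-V/def2-TZVP.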